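I start with the drawing: `C/[CH:7]=[CH:9]/[CH:8]=[CH2:3].c1cncc(C[CH:6]=[O:1])c1>>C[C@@H:7]1[CH:9]=[CH:8][CH2:3][C@@H:6](Cc2cccnc2)[O:1]1`. C7 carries a methyl group. C3 is a bare methylene end. C6 is the aldehyde carbon, double-bonded to O1. C6 also carries a methylene group, and that methylene links to a pyridine ring.

As drawn, from left to right, this step is a hetero-Diels-Alder reaction of a diene with a heterodienophile.

I read off the changes. C3-C6 forms and C7-O1 forms. C6-O1, C3-C8 and C7-C9 each drop to a single bond. C8-C9 rises to a double bond. The transition state is exo, and its reacting atoms form a ring of six atoms.

Before any number, I take the blind forecast. The forecaster reasoned that this aldehyde is unactivated. The forecaster reasoned that the methylene keeps the pyridine ring from conjugating with the carbonyl. The forecaster judged the one methyl group a modest enrichment of the diene. The forecaster thought a simple aldehyde with no acid or catalyst a poor dienophile. For the end of the step, energy should be released as the carbonyl pi bond and a carbon-carbon pi bond give way to two new single bonds. The forecaster reasoned that the strong carbonyl pi bond and the lost conjugation would hold that gain down.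

Now I need an energy, and I fix the terms: the level is ωB97M-V/def2-TZVP//B3LYP-D3(BJ)/def2-SVP in the gas phase, the energies are given in electronic energy and a barrier is counted from the separated molecules, unless something else is named. The calculation finds a 20.9 kcal/mol barrier in electronic energy above the separated molecules at ωB97M-V/def2-TZVP//B3LYP-D3(BJ)/def2-SVP in the gas phase. The blind forecast of 27.0 kcal/mol for the barrier in electronic energy above the separated molecules at ωB97M-V/def2-TZVP//B3LYP-D3(BJ)/def2-SVP in the gas phase turned out 6.1 kcal/mol too high.

I commit to that as my base and go through the kinds of energy. Zero-point energy comes in with a 23.3 kcal/mol barrier in electronic energy with zero-point energy above the separated molecules at ωB97M-V/def2-TZVP//B3LYP-D3(BJ)/def2-SVP in the gas phase. Enthalpy brings a 22.2 kcal/mol barrier in enthalpy above the separated molecules at ωB97M-V/def2-TZVP//B3LYP-D3(BJ)/def2-SVP in the gas phase.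

What I want next is the activation quantity that sets the rate, the work needed to reach the saddle point from the starting state with the entropy term counted in. With harmonic modes I get a 36.8 kcal/mol barrier in free energy (harmonic, 1 atm) above the separated molecules at ωB97M-V/def2-TZVP//B3LYP-D3(BJ)/def2-SVP in the gas phase. The treatment of low modes brings a 37.5 kcal/mol barrier in free energy (low modes after Grimme, 1 atm) above the separated molecules at ωB97M-V/def2-TZVP//B3LYP-D3(BJ)/def2-SVP in the gas phase. Now the standard state. The harmonic value becomes a 34.9 kcal/mol barrier in free energy (harmonic, 1 M) above the separated molecules at ωB97M-V/def2-TZVP//B3LYP-D3(BJ)/def2-SVP in the gas phase. With both changes made, I have a 35.6 kcal/mol barrier in free energy (low modes after Grimme, 1 M) above the separated molecules at ωB97M-V/def2-TZVP//B3LYP-D3(BJ)/def2-SVP in the gas phase.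

Next I move the zero. The two partners can also start as a complex. From there I read a 23.6 kcal/mol barrier in electronic energy above the complex of the two partners at ωB97M-V/def2-TZVP//B3LYP-D3(BJ)/def2-SVP in the gas phase. The free energy from that zero stands at a 27.9 kcal/mol barrier in free energy (low modes after Grimme, 1 M) above the complex of the two partners at ωB97M-V/def2-TZVP//B3LYP-D3(BJ)/def2-SVP in the gas phase.

Where does the step lead? The path ends with a reaction energy of -26.2 kcal/mol in electronic energy between the minima at the two ends of the path at ωB97M-V/def2-TZVP//B3LYP-D3(BJ)/def2-SVP in the gas phase. The step also carries a reaction energy of -29.5 kcal/mol in electronic energy between the separate, relaxed molecules of the two sides at ωB97M-V/def2-TZVP//B3LYP-D3(BJ)/def2-SVP in the gas phase. The blind forecast of -17.0 kcal/mol for the reaction energy in electronic energy between the separate, relaxed molecules of the two sides at ωB97M-V/def2-TZVP//B3LYP-D3(BJ)/def2-SVP in the gas phase turned out 12.5 kcal/mol too high.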